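Student: How high is the barrier for this loss of carbon monoxide, and how does the figure depend on the level that is named with it?

Tutor: Look at the starting ketone `c1cc([C:6]2=[CH:2][C@@H:8]3CC[C@H:1]2[C:9]3=[O:5])ccn1` as it is drawn. The carbonyl carbon C9 carries O5 and bridges two ring carbons, C8 and C1. C8 sits next to the alkene carbon C2. C1 sits next to the other alkene carbon, C6, which bears the pyridyl ring. A chain of two methylene groups joins C8 and C1 on the other side.

The products are `[O+:5]#[C-:9]` and the diene `c1cc([C:6]2=[CH:1]CC[CH:8]=[CH:2]2)ccn1`. To get there, C8-C9 breaks and C1-C9 breaks, which sets the bridge free. In the remaining carbon ring C8-C2 rises to a double bond, C6-C1 rises to a double bond, and C2-C6 drops to a single bond, while in the departing bridge C9-O5 rises to a triple bond. The pyridyl ring stays on C6 throughout.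

The saddle point and the minima on both sides were optimised at B3LYP-D3(BJ)/def2-SVP; the other two levels are single points on those geometries. What does the climb cost, and what does the step cost from end to end? One convention comes before any figure: energies are given in electronic energy at B3LYP-D3(BJ)/def2-SVP in the gas phase, unless something else is named, and a barrier is counted from the reactant at its lowest located minimum. At the geometry's own level the calculation finds a barrier of 34.5 kcal/mol in electronic energy above the reactant at its lowest located minimum at B3LYP-D3(BJ)/def2-SVP in the gas phase. From end to end the step has an 11.5 kcal/mol reaction energy in electronic energy between the separate, relaxed molecules of the two sides at B3LYP-D3(BJ)/def2-SVP in the gas phase.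

Now keep the functional and exchange the basis set. That single point gives a barrier of 33.1 kcal/mol in electronic energy above the reactant at its lowest located minimum at B3LYP-D3(BJ)/6-31G(d)//B3LYP-D3(BJ)/def2-SVP in the gas phase. As a shift, going from B3LYP-D3(BJ)/def2-SVP to B3LYP-D3(BJ)/6-31G(d)//B3LYP-D3(BJ)/def2-SVP, in electronic energy in the gas phase, lowers the barrier, counted from the reactant at its lowest located minimum, by 1.4 kcal/mol. Its companion figure is an 11.6 kcal/mol reaction energy in electronic energy between the separate, relaxed molecules of the two sides at B3LYP-D3(BJ)/6-31G(d)//B3LYP-D3(BJ)/def2-SVP in the gas phase.

Then keep the basis set of the geometry and exchange the functional. Here the result is a barrier of 42.3 kcal/mol in electronic energy above the reactant at its lowest located minimum at ωB97X-D/def2-SVP//B3LYP-D3(BJ)/def2-SVP in the gas phase, and beside it stands a 15.2 kcal/mol reaction energy in electronic energy between the separate, relaxed molecules of the two sides at ωB97X-D/def2-SVP//B3LYP-D3(BJ)/def2-SVP in the gas phase. Against the geometry's own level, going from B3LYP-D3(BJ)/def2-SVP to ωB97X-D/def2-SVP//B3LYP-D3(BJ)/def2-SVP, in electronic energy in the gas phase, raises the barrier, counted from the reactant at its lowest located minimum, by 7.7 kcal/mol. Outside that comparison, ωB97M-V/def2-TZVP, which benchmarks usually find more accurate, gives this step a barrier of 37.8 kcal/mol and a reaction energy of +8.1 kcal/mol on the same geometries.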